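I start with the drawing. `COc1cccc[n:7]1.CC(C)[C:4](=[O:1])[O:8][OH:3]>>COc1cccc[n+:7]1[O-:3].CC(C)[C:4]([OH:1])=[O:8]`

On the left, N7 is the nitrogen of a six-membered ring, and the ring carbon next to it carries a methoxy group. In the second molecule, O3 carries H3 and is joined to O8. O8 sits on C4, and C4 also carries the doubly bonded O1 and an isopropyl group.

Now I list what must change. N7-O3 forms and H3-O1 forms. O3-H3 breaks and O3-O8 breaks. C4-O1 drops to a single bond, and O8-C4 rises to a double bond. As drawn, from left to right, this step is an oxidation of a pyridine at nitrogen to its N-oxide by a peracid.

Two questions stay open. How high is the barrier of this step? How far does that number differ from one level to another?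

The saddle point and the minima on both sides were optimised at B3LYP-D3(BJ)/def2-SVP. Every other level is a single point on those structures. Energies are given in electronic energy at B3LYP-D3(BJ)/def2-SVP in the gas phase and a barrier is counted from the separated molecules, unless something else is named.

I begin with the level of the geometry, which yields a 13.2 kcal/mol barrier at B3LYP-D3(BJ)/def2-SVP in the gas phase, in electronic energy, above the separated molecules. For the whole step I note a reaction energy of -16.2 kcal/mol at B3LYP-D3(BJ)/def2-SVP in the gas phase, in electronic energy, between the separate, relaxed molecules of the two sides.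

Next I keep the same functional and swap the basis set. The calculation gives a 13.2 kcal/mol barrier at B3LYP-D3(BJ)/6-31G(d)//B3LYP-D3(BJ)/def2-SVP in the gas phase, in electronic energy, above the separated molecules. The step as a whole comes to a reaction energy of -13.1 kcal/mol at B3LYP-D3(BJ)/6-31G(d)//B3LYP-D3(BJ)/def2-SVP in the gas phase, in electronic energy, between the separate, relaxed molecules of the two sides. Going from B3LYP-D3(BJ)/def2-SVP to B3LYP-D3(BJ)/6-31G(d)//B3LYP-D3(BJ)/def2-SVP, in electronic energy in the gas phase, moves the barrier, counted from the separated molecules, by 0.0 kcal/mol: the two values count as about the same.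

Now I return to the first basis set and swap the functional. Here I get a 17.4 kcal/mol barrier at PBE0-D3(BJ)/def2-SVP//B3LYP-D3(BJ)/def2-SVP in the gas phase, in electronic energy, above the separated molecules. Beside it stands a reaction energy of -17.6 kcal/mol at PBE0-D3(BJ)/def2-SVP//B3LYP-D3(BJ)/def2-SVP in the gas phase, in electronic energy, between the separate, relaxed molecules of the two sides. Going from B3LYP-D3(BJ)/def2-SVP to PBE0-D3(BJ)/def2-SVP//B3LYP-D3(BJ)/def2-SVP, in electronic energy in the gas phase, raises the barrier, counted from the separated molecules, by 4.2 kcal/mol.

Three levels remain, and they share one basis set. I take the Minnesota functional next, with a 29.5 kcal/mol barrier at M06-2X/def2-TZVP//B3LYP-D3(BJ)/def2-SVP in the gas phase, in electronic energy, above the separated molecules. Its value for the whole step is a reaction energy of -14.0 kcal/mol at M06-2X/def2-TZVP//B3LYP-D3(BJ)/def2-SVP in the gas phase, in electronic energy, between the separate, relaxed molecules of the two sides. Going from B3LYP-D3(BJ)/def2-SVP to M06-2X/def2-TZVP//B3LYP-D3(BJ)/def2-SVP, in electronic energy in the gas phase, raises the barrier, counted from the separated molecules, by 16.3 kcal/mol.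

Two levels are left. One of them brings a 25.5 kcal/mol barrier at ωB97X-D/def2-TZVP//B3LYP-D3(BJ)/def2-SVP in the gas phase, in electronic energy, above the separated molecules. With it comes a reaction energy of -14.7 kcal/mol at ωB97X-D/def2-TZVP//B3LYP-D3(BJ)/def2-SVP in the gas phase, in electronic energy, between the separate, relaxed molecules of the two sides. Going from B3LYP-D3(BJ)/def2-SVP to ωB97X-D/def2-TZVP//B3LYP-D3(BJ)/def2-SVP, in electronic energy in the gas phase, raises the barrier, counted from the separated molecules, by 12.3 kcal/mol.

The last one brings a 25.9 kcal/mol barrier at ωB97M-V/def2-TZVP//B3LYP-D3(BJ)/def2-SVP in the gas phase, in electronic energy, above the separated molecules. I write down a reaction energy of -11.9 kcal/mol at ωB97M-V/def2-TZVP//B3LYP-D3(BJ)/def2-SVP in the gas phase, in electronic energy, between the separate, relaxed molecules of the two sides. Going from B3LYP-D3(BJ)/def2-SVP to ωB97M-V/def2-TZVP//B3LYP-D3(BJ)/def2-SVP, in electronic energy in the gas phase, raises the barrier, counted from the separated molecules, by 12.7 kcal/mol.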